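The problem: propene, `C=CC`, and the hydroxylamine `CN(C)O` are set to give one molecule, `CC[C@@H](C)N(C)O`, by the step `C[CH:9]=[CH2:1].C[N:3](O)[CH3:7]>>C[C@H:9]([CH2:1][CH3:7])[N:3](C)O`. How high is the barrier of this step, and what is its reaction energy? On the convention: barriers are counted from the separate reactants, each as the data set optimised it on its own; unless something else is named they are given in electronic energy, in the gas phase, at B3LYP-D3/TZVP. The energies are the RGD1 data set's own, at B3LYP-D3/TZVP; the set assigned the saddle point to this reaction with a trained classifier and reports no path followed from it at a DFT level; bond orders and charges are ours, at B3LYP-D3(BJ)/def2-SVP on the data set's geometries.

What has to be known before any energy can be asked for? Which bonds change, and that can be read off the drawn structures. In the reactants C7 is a methyl carbon on N3, and C9 and C1 are the two carbons of the double bond, C9 bearing a methyl group and C1 being the terminal methylene end. In the product C7 sits on C1 and N3 sits on C9. So C7-C1 forms, N3-C9 forms, C7-N3 breaks, and C9-C1 drops to a single bond. The four reacting atoms C7, N3, C9 and C1 make a ring of four atoms at the saddle point, and no formal charge appears on either side.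

How costly should such a ring be? The forecaster reasoned that a methyl group caught between a departing nitrogen and an arriving carbon could not overlap well with both partners at once. It reasoned that the pi bond of the alkene would have to be given up before the two new sigma bonds repaid it. The forecaster thought that the alkene would get no help from polarisation, and that the hydroxyl group on nitrogen would help only slightly. It expected the release of energy on forming the product to trim the barrier a little, and it expected the barrier to stay beyond thermal reach all the same.

For the climb the calculation gives a 75.0 kcal/mol barrier in electronic energy at B3LYP-D3/TZVP in the gas phase (above the separate reactants, each as the data set optimised it on its own). On the height: the blind forecast of 68.0 kcal/mol for the barrier in electronic energy at B3LYP-D3/TZVP in the gas phase (above the separate reactants, each as the data set optimised it on its own) lies 7.0 kcal/mol under the calculated value.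

What lies on the other side of the saddle point? The calculation gives a reaction energy in electronic energy at B3LYP-D3/TZVP in the gas phase (between the molecules of the two sides, each as the data set optimised it on its own) that comes to -22.5 kcal/mol. For the way back it gives a reverse barrier in electronic energy at B3LYP-D3/TZVP in the gas phase (above the product as the data set optimised it on its own) that comes to 97.5 kcal/mol.

Where does the methyl carbon stand at the saddle point? The forecaster pictured it roughly between its two partners. It reasoned that the carbon-carbon bond would form late and the carbon-nitrogen bond would break early, so it expected the forming distance to be somewhat the longer of the two.

The geometry from the calculation shows 2.50 Å for C7-C1 and 1.58 Å for N3-C9 and 1.99 Å for C7-N3 at the transition state. On the forming contact of the methyl group: the forecast of 2.15 Å for C7-C1 is 0.35 Å shorter than the calculated value. On the breaking one: the forecast of 2.05 Å for C7-N3 is 0.06 Å longer than the calculated value and counts as a hit.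

Distances alone do not say how far a bond has changed, so a second measure is needed. For what comes next, by bond order is meant the Wiberg bond order in the IAO basis, by charge the IAO charge, at B3LYP-D3(BJ)/def2-SVP on the data set's geometries. On the two bonds of the methyl carbon: C7-C1 has made 43% of its change in bond order at the transition state, and C7-N3 has made 53% of its change in bond order. What of the bond from nitrogen to the alkene? The calculation finds that N3-C9 has made 84% of its change in bond order, and N3-C9 is further along than C7-C1 at the transition state. The former double bond appears as C9-C1 with a bond order of 1.14 at the transition state. Where does the charge sit in the ring? The calculation puts -0.51 e on C1 and -0.34 e on C7. Over the whole ring, the three forming and breaking bonds have made 60% of their change in bond order on average, and the transition state is central.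

The answer: a barrier of 75.0 kcal/mol in electronic energy at B3LYP-D3/TZVP in the gas phase (above the separate reactants, each as the data set optimised it on its own); a reaction energy of -22.5 kcal/mol in electronic energy at B3LYP-D3/TZVP in the gas phase (between the molecules of the two sides, each as the data set optimised it on its own).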